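Here is your step, `C[O:2][C:6][CH2:7]c1ccc([N+](=O)[O-])cc1>>C[O:2]/[CH:6]=[CH:7]\c1ccc([N+](=O)[O-])cc1`, and the bonds to watch are H7-C6, which forms, and H7-C7, which breaks. Read the left side with me. C6 carries two bonds, one to O2 of the methoxy group and one to C7, and C7 bears H7 and the ring with the nitro group. On the right, the former H7 sits on C6 and C7-C6 rises to a double bond. As drawn, from left to right, this step is a 1,2-shift of hydrogen in a singlet carbene.

So how high is the barrier for this move? And when you say "the barrier", which number do you mean? One saddle point can be quoted in several ways, all of them correct, and we will walk through them.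

Let us fix the convention: the level is ωB97M-V/def2-TZVP//B3LYP-D3(BJ)/def2-SVP in the gas phase and the energies are given in electronic energy, unless something else is named; a barrier is counted from the minimum at the reactant end of the path. On that footing the calculation gives the saddle point a barrier of 25.1 kcal/mol in electronic energy above the minimum at the reactant end of the path at ωB97M-V/def2-TZVP//B3LYP-D3(BJ)/def2-SVP in the gas phase.

Now step through the kinds of energy. Take the zero-point energy on board and you arrive at a barrier of 22.6 kcal/mol in electronic energy with zero-point energy above the minimum at the reactant end of the path at ωB97M-V/def2-TZVP//B3LYP-D3(BJ)/def2-SVP in the gas phase. Enthalpy comes next, with a barrier of 22.5 kcal/mol in enthalpy above the minimum at the reactant end of the path at ωB97M-V/def2-TZVP//B3LYP-D3(BJ)/def2-SVP in the gas phase. What about free energy? Here you find a barrier of 22.4 kcal/mol in free energy (harmonic, 1 atm) above the minimum at the reactant end of the path at ωB97M-V/def2-TZVP//B3LYP-D3(BJ)/def2-SVP in the gas phase.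

What do we do with the soft vibrations? In the treatment after Grimme, each vibration's entropy lies between that of a harmonic oscillator and that of a free rotor, the softer the vibration the closer to the rotor, while zero-point energy and enthalpy stay harmonic. That treatment yields a barrier of 22.6 kcal/mol in free energy (low modes after Grimme, 1 atm) above the minimum at the reactant end of the path at ωB97M-V/def2-TZVP//B3LYP-D3(BJ)/def2-SVP in the gas phase.

And the standard state? The harmonic treatment now carries a barrier of 22.4 kcal/mol in free energy (harmonic, 1 M) above the minimum at the reactant end of the path at ωB97M-V/def2-TZVP//B3LYP-D3(BJ)/def2-SVP in the gas phase. The treatment after Grimme carries a barrier of 22.6 kcal/mol in free energy (low modes after Grimme, 1 M) above the minimum at the reactant end of the path at ωB97M-V/def2-TZVP//B3LYP-D3(BJ)/def2-SVP in the gas phase.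

Now keep the same geometries and change only the method. With the saddle point and the minima on both sides kept as optimised at B3LYP-D3(BJ)/def2-SVP, the barrier in electronic energy above the minimum at the reactant end of the path in the gas phase comes to 23.4 kcal/mol at B3LYP-D3(BJ)/def2-SVP, 26.7 kcal/mol at B3LYP-D3(BJ)/6-31G(d), 24.8 kcal/mol at B3LYP-D3(BJ)/def2-TZVP, 23.1 kcal/mol at ωB97X-D/def2-SVP and 25.1 kcal/mol at ωB97M-V/def2-TZVP. How does each one stand against the level of the geometry? Start here: set against B3LYP-D3(BJ)/def2-SVP, B3LYP-D3(BJ)/6-31G(d)//B3LYP-D3(BJ)/def2-SVP raises the barrier, counted from the minimum at the reactant end of the path, by 3.3 kcal/mol, both in electronic energy in the gas phase. Next, set against B3LYP-D3(BJ)/def2-SVP, B3LYP-D3(BJ)/def2-TZVP//B3LYP-D3(BJ)/def2-SVP raises the barrier, counted from the minimum at the reactant end of the path, by 1.4 kcal/mol, both in electronic energy in the gas phase. And the third comparison: set against B3LYP-D3(BJ)/def2-SVP, ωB97X-D/def2-SVP//B3LYP-D3(BJ)/def2-SVP moves the barrier, counted from the minimum at the reactant end of the path, by 0.3 kcal/mol, which counts as about the same, both in electronic energy in the gas phase.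

Last, what does a continuum solvent do to the barrier? Going from the gas phase to a conductor-like polarizable continuum model of acetonitrile at B3LYP-D3(BJ)/def2-SVP, in electronic energy, moves the barrier, counted from the minimum at the reactant end of the path, by 0.1 kcal/mol, which counts as about the same. Likewise, going from the gas phase to the SMD (solvation model based on density) continuum model of acetonitrile at B3LYP-D3(BJ)/def2-SVP, in electronic energy, moves the barrier, counted from the minimum at the reactant end of the path, by 0.1 kcal/mol, which counts as about the same. Turn to the second solvent: going from the gas phase to a conductor-like polarizable continuum model of toluene at B3LYP-D3(BJ)/def2-SVP, in electronic energy, moves the barrier, counted from the minimum at the reactant end of the path, by 0.1 kcal/mol, which counts as about the same. Likewise, going from the gas phase to the SMD (solvation model based on density) continuum model of toluene at B3LYP-D3(BJ)/def2-SVP, in electronic energy, moves the barrier, counted from the minimum at the reactant end of the path, by 0.3 kcal/mol, which counts as about the same.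

Where does the step lead? It shows a reaction energy in electronic energy between the minima at the two ends of the path at B3LYP-D3(BJ)/def2-SVP in the gas phase that comes to -51.3 kcal/mol. It also shows a reaction energy in electronic energy between the minima at the two ends of the path at ωB97M-V/def2-TZVP//B3LYP-D3(BJ)/def2-SVP in the gas phase that comes to -46.2 kcal/mol.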